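I start with what is drawn. The reactant is `C[CH:5](N)[NH:4][C:9](N)=O`. C5 carries a methyl group, an amino group, the hydrogen H5 and the nitrogen N4. N4 carries one hydrogen of its own and links C5 to the carbonyl carbon C9. C9 holds the oxygen and a second amino group.

Now the products, `[H]/[N:4]=[C:5](\C)N` and `N[CH:9]=O`. H5 ends up on C9. So C5-H5 breaks and C9-H5 forms. The link N4-C9 breaks, and that is what splits the molecule in two. C5-N4 rises to a double bond. I write the whole step once: `C[CH:5](N)[NH:4][C:9](N)=O>>[H]/[N:4]=[C:5](\C)N.N[CH:9]=O`.

I count the reacting atoms: H5, C5, N4, C9. At the saddle point they form a ring of four atoms. H5 has to pass from one carbon of that ring to the other.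

The saddle point and the minima on both sides were optimised at B3LYP-D3(BJ)/def2-SVP in the gas phase. The other levels are single points on those geometries. That leaves me with questions. How high is the barrier for this hydrogen shift? What does the dispersion term do to it? What does the change of level do to it?

One convention before any energy: what follows is electronic energy at B3LYP-D3(BJ)/def2-SVP in the gas phase wherever nothing else is named, with each barrier counted from the minimum at the reactant end of the path.

I take the shifts before the barriers. On the dispersion term, at B3LYP-D3(BJ)/def2-SVP, in electronic energy, the D3(BJ) dispersion term moves the barrier, counted from the minimum at the reactant end of the path, by 0.7 kcal/mol, which counts as about the same. Next comes the other level, and going from B3LYP-D3(BJ)/def2-SVP to M06-2X/def2-TZVP//B3LYP-D3(BJ)/def2-SVP, in electronic energy in the gas phase, raises the barrier, counted from the minimum at the reactant end of the path, by 2.6 kcal/mol.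

Then the barriers themselves, level by level: the barrier in electronic energy above the minimum at the reactant end of the path in the gas phase, always with the saddle point and the minima on both sides as optimised at B3LYP-D3(BJ)/def2-SVP, comes to 77.4 kcal/mol at B3LYP-D3(BJ)/def2-SVP, 78.1 kcal/mol at B3LYP/def2-SVP and 80.0 kcal/mol at M06-2X/def2-TZVP.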